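The ring in which the bonds change at the saddle point of `CC[C:6]1=[CH:8][CH:4]=[CH:1]C1.C1COC([CH:9]=[O:5])O1>>CC[C@@:6]12C[C@@H:1]([CH:4]=[CH:8]1)[O:5][C@@H:9]2C1OCCO1` has six atoms: C6, C8, C4, C1, O5 and C9. What do the drawn structures say about these atoms? In the hydrocarbon, a methylene group links C1 and C6 in a five-membered ring, C6-C8 and C4-C1 are double bonds, and C6 bears the ethyl group. In the other molecule, C9 is the aldehyde carbon, double-bonded to O5, and it bears a five-membered ring with two oxygen atoms. Two bonds form, C6-C9 and C1-O5. C6-C8, C4-C1 and C9-O5 each drop to a single bond, and C8-C4 rises to a double bond. The step drawn here, read from left to right, is a hetero-Diels-Alder reaction of a diene with a heterodienophile.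

The saddle point and the minima on both sides were optimised at B3LYP-D3(BJ)/def2-SVP, and every other level is a single point on those geometries. What has to be known now? How high is the barrier at each level, what is the reaction energy at each, and how far does each barrier stand from the value at the geometry's own level?

A number needs a convention: here the level is B3LYP-D3(BJ)/def2-SVP in the gas phase, energies are told in electronic energy and a barrier is measured from the separated molecules, save where something else is named. This step's numbers are for its exo transition state, which lies above the endo one. What does the geometry's own level say? The calculation arrives at a 10.8 kcal/mol barrier in electronic energy above the separated molecules at B3LYP-D3(BJ)/def2-SVP in the gas phase. And with the basis set alone exchanged? That single point comes to a 10.2 kcal/mol barrier in electronic energy above the separated molecules at B3LYP-D3(BJ)/6-31G(d)//B3LYP-D3(BJ)/def2-SVP in the gas phase. Two levels share the geometry's basis set and differ from it in functional. One of them yields an 8.0 kcal/mol barrier in electronic energy above the separated molecules at PBE0-D3(BJ)/def2-SVP//B3LYP-D3(BJ)/def2-SVP in the gas phase. The other yields a 13.5 kcal/mol barrier in electronic energy above the separated molecules at ωB97X-D/def2-SVP//B3LYP-D3(BJ)/def2-SVP in the gas phase. Two levels remain, each with its own functional and another basis set. One of these gives a 16.8 kcal/mol barrier in electronic energy above the separated molecules at M06-2X/def2-TZVP//B3LYP-D3(BJ)/def2-SVP in the gas phase. The final one gives a 15.7 kcal/mol barrier in electronic energy above the separated molecules at ωB97M-V/def2-TZVP//B3LYP-D3(BJ)/def2-SVP in the gas phase.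

What separates the two sides of the step? The geometry's own level gives a -15.0 kcal/mol reaction energy in electronic energy between the separate, relaxed molecules of the two sides at B3LYP-D3(BJ)/def2-SVP in the gas phase. With the exchanged basis set comes a -15.0 kcal/mol reaction energy in electronic energy between the separate, relaxed molecules of the two sides at B3LYP-D3(BJ)/6-31G(d)//B3LYP-D3(BJ)/def2-SVP in the gas phase. The next two levels give a -23.2 kcal/mol reaction energy in electronic energy between the separate, relaxed molecules of the two sides at PBE0-D3(BJ)/def2-SVP//B3LYP-D3(BJ)/def2-SVP in the gas phase and a -20.3 kcal/mol reaction energy in electronic energy between the separate, relaxed molecules of the two sides at ωB97X-D/def2-SVP//B3LYP-D3(BJ)/def2-SVP in the gas phase. The final two give a -15.2 kcal/mol reaction energy in electronic energy between the separate, relaxed molecules of the two sides at M06-2X/def2-TZVP//B3LYP-D3(BJ)/def2-SVP in the gas phase and a -16.7 kcal/mol reaction energy in electronic energy between the separate, relaxed molecules of the two sides at ωB97M-V/def2-TZVP//B3LYP-D3(BJ)/def2-SVP in the gas phase.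

How far, then, does each barrier stand from the value at the geometry's own level? For the exchanged basis set, going from B3LYP-D3(BJ)/def2-SVP to B3LYP-D3(BJ)/6-31G(d)//B3LYP-D3(BJ)/def2-SVP, in electronic energy in the gas phase, moves the barrier, counted from the separated molecules, by 0.6 kcal/mol: the two values count as about the same. For the next level, going from B3LYP-D3(BJ)/def2-SVP to PBE0-D3(BJ)/def2-SVP//B3LYP-D3(BJ)/def2-SVP, in electronic energy in the gas phase, lowers the barrier, counted from the separated molecules, by 2.8 kcal/mol. Then, going from B3LYP-D3(BJ)/def2-SVP to ωB97X-D/def2-SVP//B3LYP-D3(BJ)/def2-SVP, in electronic energy in the gas phase, raises the barrier, counted from the separated molecules, by 2.7 kcal/mol. Of the two levels with another basis set, going from B3LYP-D3(BJ)/def2-SVP to M06-2X/def2-TZVP//B3LYP-D3(BJ)/def2-SVP, in electronic energy in the gas phase, raises the barrier, counted from the separated molecules, by 6.0 kcal/mol. And finally, going from B3LYP-D3(BJ)/def2-SVP to ωB97M-V/def2-TZVP//B3LYP-D3(BJ)/def2-SVP, in electronic energy in the gas phase, raises the barrier, counted from the separated molecules, by 4.9 kcal/mol.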